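Note to self: substituents before anything else. In `Cc1cccc([C:5]#[N+:9][S-:6])c1` the carbon C5 carries a phenyl ring, and that ring has a methyl group in the meta position relative to C5. C5 is joined by a triple bond to N9, and N9 is joined to S6, where the chain ends. N9 bears a formal plus charge and S6 a formal minus charge, and neither of them carries a substituent. The partner `[CH:8]#[C:2]OC` is a terminal alkyne: C2 carries a methoxy group through its oxygen, and C8 carries one hydrogen. So the two alkyne carbons differ as drawn, one with oxygen on it and one with hydrogen.

With all the labels on, the step reads `Cc1cccc([C:5]#[N+:9][S-:6])c1.CO[C:2]#[CH:8]>>CO[c:2]1[c:5](-c2cccc(C)c2)[n:9][s:6][cH:8]1`.

As drawn, from left to right, this step is a 1,3-dipolar cycloaddition of a nitrile sulfide to an alkyne.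

Now the account, atom by atom. Two bonds form, C5-C2 and S6-C8. The carbon with the aryl group therefore ends up bonded to the carbon with the methoxy group, and the sulfur end ends up bonded to the carbon with the hydrogen. The product `CO[c:2]1[cH:8][s:6][n:9][c:5]1-c1cccc(C)c1` has a five-membered ring with one sulfur, one nitrogen and three carbons in it. Going round it: S6, N9, C5, C2, C8, and back to S6. Every group stays where it was. The methoxy group is still on C2, the aryl group on C5 and the hydrogen on C8, and N9 and S6 are still bonded to each other. The aryl and methoxy groups now sit on neighbouring ring carbons, and the carbon with the hydrogen sits next to sulfur. All atoms of both partners end up in the one product, and the drawn product has no formal charges. Writing the ring with localised bonds, C5-N9 is drawn triple in the reactant and double in the product, and C2-C8 is drawn triple in the alkyne and double in the product.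

The path runs from the saddle point down to both ends. How far have C5-C2 and S6-C8 come at that saddle point?

How far a bond has come means the share that it has made of its change in Wiberg bond order between the path's two ends; energies are electronic, at B3LYP-D3(BJ)/def2-SVP, in the gas phase, counted from the complex of the two partners. 17.2 kcal/mol is the barrier, -76.6 kcal/mol the reaction energy. The saddle point in numbers: C5-C2 2.31 Å (bond order 0.22) and S6-C8 2.75 Å (bond order 0.23). At the saddle point the two forming bonds have come 19% of their way on the mean; its class, 205 steps computed alike, has a median of 18%, with eight of ten from 16% to 20%: this step lies at the upper edge of that span. Cut in two at their median reaction energy, -75.4 kcal/mol, these steps part so: the more downhill half has its saddle points at a median of 17%, the other half at 19%: in this class the bonds have come less far at the saddle points of the more downhill steps; this step is of the more downhill half. Over 87 classes computed alike the classes' saddle points lie at a median of 27% in the most downhill third of the classes, by their median reaction energies (-107.9 kcal/mol to -31.5 kcal/mol), of 39% in the middle third and of 51% in the third at the uphill end (-9.5 kcal/mol to +39.7 kcal/mol); this step's class, at -75.4 kcal/mol, stands in the first third; for related steps textbooks know this direction, the more downhill the earlier the saddle point, as the Hammond postulate. On the same geometries the more reliable ωB97M-V/def2-TZVP gives this step a reaction energy of -84.4 kcal/mol. At ωB97M-V/def2-TZVP the median reaction energy for this step's class would be about -83 kcal/mol in place of -75.4 kcal/mol.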